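Look at the groups first, class, in this reaction: `CC(C)C[C:4]1=[CH:5][C@@H:1](C)[C:7](=[O:2])[CH2:6]1>>CC(C)C[C:4](/[CH:5]=[CH:1]/C)=[CH2:6].[C-:7]#[O+:2]`. C7 carries the carbonyl oxygen O2. Its two ring neighbours are C1, which bears a methyl group, and C6, a methylene. Beside C1 sits C5, a ring carbon with one hydrogen, double-bonded to C4, and C4 bears the isobutyl group. The ring as drawn has five members.

What has to change? Compare the two sides: C1-C7 breaks and C6-C7 breaks, so C7 leaves with O2 as carbon monoxide. C7-O2 rises to a triple bond. In the remaining chain, C1-C5 rises to a double bond, C4-C6 rises to a double bond, and C5-C4 drops to a single bond. The step drawn here, read from left to right, is a cheletropic loss of carbon monoxide from a cyclic ketone to a diene.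

The calculation located the saddle point and the minima on both sides at B3LYP-D3(BJ)/def2-SVP in gas phase. Every other level you meet today is a single point on those geometries. So two questions stand open. How high is the barrier to this step? And how far does that number differ from one level to another? Here barriers are counted from the reactant at its lowest located minimum; unless something else is named they are given in electronic energy, in the gas phase, at B3LYP-D3(BJ)/def2-SVP.

Take the shifts one at a time, before any barrier. What does the dispersion term do? At B3LYP-D3(BJ)/def2-SVP, in electronic energy, the D3(BJ) dispersion term moves the barrier, counted from the reactant at its lowest located minimum, by 0.4 kcal/mol, which counts as about the same. And a change of basis set alone? Going from B3LYP-D3(BJ)/def2-SVP to B3LYP-D3(BJ)/6-31G(d)//B3LYP-D3(BJ)/def2-SVP, in electronic energy in the gas phase, lowers the barrier, counted from the reactant at its lowest located minimum, by 2.1 kcal/mol. Now a different functional with a different basis set: going from B3LYP-D3(BJ)/def2-SVP to M06-2X/6-311+G(d,p)//B3LYP-D3(BJ)/def2-SVP, in electronic energy in the gas phase, moves the barrier, counted from the reactant at its lowest located minimum, by 0.5 kcal/mol, which counts as about the same. One more level remains, and again functional and basis set both differ: going from B3LYP-D3(BJ)/def2-SVP to ωB97M-V/def2-TZVP//B3LYP-D3(BJ)/def2-SVP, in electronic energy in the gas phase, raises the barrier, counted from the reactant at its lowest located minimum, by 2.8 kcal/mol.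

How high, then, is the barrier itself? In the calculation, keeping the structures of the saddle point and of the minima on both sides as B3LYP-D3(BJ)/def2-SVP gave them, the barrier in electronic energy above the reactant at its lowest located minimum in the gas phase is 52.5 kcal/mol at B3LYP-D3(BJ)/def2-SVP, 52.9 kcal/mol at B3LYP/def2-SVP, 50.4 kcal/mol at B3LYP-D3(BJ)/6-31G(d), 53.0 kcal/mol at M06-2X/6-311+G(d,p) and 55.2 kcal/mol at ωB97M-V/def2-TZVP.

Now the two sides of the step, with the diene and carbon monoxide apart from each other. What separates them in energy? The list opens with a 28.7 kcal/mol reaction energy in electronic energy between the separate, relaxed molecules of the two sides at B3LYP-D3(BJ)/def2-SVP in the gas phase. Next comes a 25.1 kcal/mol reaction energy in electronic energy between the separate, relaxed molecules of the two sides at B3LYP/def2-SVP//B3LYP-D3(BJ)/def2-SVP in the gas phase. Then you meet a 28.1 kcal/mol reaction energy in electronic energy between the separate, relaxed molecules of the two sides at B3LYP-D3(BJ)/6-31G(d)//B3LYP-D3(BJ)/def2-SVP in the gas phase. After that stands a 23.7 kcal/mol reaction energy in electronic energy between the separate, relaxed molecules of the two sides at M06-2X/6-311+G(d,p)//B3LYP-D3(BJ)/def2-SVP in the gas phase. The list closes with a 24.4 kcal/mol reaction energy in electronic energy between the separate, relaxed molecules of the two sides at ωB97M-V/def2-TZVP//B3LYP-D3(BJ)/def2-SVP in the gas phase.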